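Looking at `c1ccccc1-n1c(=O)ccc(/[CH:5]=[CH:3]/C(c2ccccc2)=O)n1.[CH:8]1=[CH:9][CH:4]=[CH:1]C1>>c1ccc(cc1)C([C@@H:3]1[C@@H:8]2[CH:9]=[CH:4][C@H:1]([C@H:5]1c1ccc(n(n1)-c1ccccc1)=O)C2)=O`, the forecaster thought of an alkene pulled on from both ends. It reasoned that the benzoyl group on C3 and the electron-poor pyridazinone ring on C5 both activated C3-C5. The forecaster was shown the structures, the bonds that change, the method and what was asked, and no number.

This is a Diels-Alder reaction.

In the drawn product C5-C1 and C3-C8 have formed. C3-C5, C1-C4 and C9-C8 each drop to a single bond, and C4-C9 rises to a double bond.

Which of the new bonds should be the shorter at the transition state? The forecaster judged the ketone to be the stronger acceptor. It expected the greatest electrophilic character on C5 as the carbon beta to the carbonyl. It therefore expected C5-C1 to run ahead of C3-C8. The pyridazinone ring should pull in the opposite sense and make C3 somewhat electrophilic as well. The forecaster thought that the ring would also add hindrance at C5. It reasoned that both effects would moderate the gap between the two bonds, compared with a simple vinyl ketone. The forecaster named a length for each bond on these lines of thought.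

How high should the barrier be? The forecaster reasoned that the cyclopentadiene was reactive because it was locked in a cisoid shape. It expected the double activation of the alkene to lower the barrier further. It also expected an alkene substituted at both carbons to be less reactive than a terminal one. Conjugation with the benzoyl group and the ring should be lost as C3 and C5 pyramidalised. The forecaster thought that part of the contact between the two partners would be lost at the saddle point. It reasoned that this loss would push the barrier up. The forecaster weighed these factors against each other and named one figure.

The energies and geometries were obtained with OrbMol v2, which is a neural network potential. The potential aims to copy ωB97M-V with def2-TZVPD. A small network trained on related steps at the potential's target DFT level corrected both geometries and energies. Numbers mean gas-phase electronic energy, counted from the complex of both partners.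

How high is the barrier, then? The calculation arrives at an activation barrier of 16.8 kcal/mol. The blind guess of 15.0 kcal/mol for the barrier came out 1.8 kcal/mol too low. For the whole step there is a -22.8 kcal/mol reaction energy, between the two end minima. Only one starting conformer and arrangement of the partners was followed.

Now the electrons at the transition state. GFN2-xTB provided both the charges and the Wiberg bond orders. The substrate has taken up electron density at the transition state, and the cyclopentadiene has given up electron density at the transition state.

How far have the bonds changed in that structure? The transition state shows a C3-C5 bond order of 1.41 at the saddle point, beside a C5-C1 bond order of 0.35 and a C3-C8 bond order of 0.27. The cyclopentadiene carbons show a C1-C4 bond order of 1.44, a C4-C9 bond order of 1.40 and a C9-C8 bond order of 1.48.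

What remains is the length of the new bonds. The product has a C5-C1 length of 1.57 Å at the product end of the path and a C3-C8 distance of 1.57 Å at the product end. The computed saddle point shows C5-C1 of length 2.13 Å. The forecast of 2.12 Å for C5-C1 was 0.01 Å too short. The other new bond comes to a C3-C8 distance of 2.29 Å at the transition state. The forecast of 2.38 Å for C3-C8 ended up 0.09 Å too long. The carbonyl group on the alkene lies under the diene (endo), and the other approach is not told here.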